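`F[C:1]([CH:5]=[CH2:6])=[CH2:2].CNC(=O)[CH:8]=[CH2:7]`

Bonds to make: C6-C7 forms and C2-C8 forms. Nothing is broken outright. I write the whole change down as `F[C:1]([CH:5]=[CH2:6])=[CH2:2].CNC(=O)[CH:8]=[CH2:7]>>CNC(=O)[C@@H:8]1[CH2:2][C:1](F)=[CH:5][CH2:6][CH2:7]1` and go through it atom by atom.

The diene is `F[C:1]([CH:5]=[CH2:6])=[CH2:2]`. C1 carries the fluorine. C2 and C6 are its two methylene ends. The other molecule is `CNC(=O)[CH:8]=[CH2:7]`. C8 carries the methylamide group, and C7 is the free methylene end.

Now the connections. C6 goes to C7. C2 goes to C8. That puts the amide-bearing carbon next to C2, and C2 is next to the fluorinated C1.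

The double bonds have to be redrawn. C6-C5 drops to a single bond. C1-C2 drops to a single bond. C7-C8 drops to a single bond. C5-C1 rises to a double bond. The product is `CNC(=O)[C@H:8]1[CH2:7][CH2:6][CH:5]=[C:1](F)[CH2:2]1`, a cyclohexene with the fluorine on its double bond and a new stereocentre at C8.

At the saddle point the reacting atoms form a ring of six atoms. The diene is s-cis there, and the approach is endo. That geometry, and the minima on both sides of it, were optimised at B3LYP-D3(BJ)/def2-SVP in the gas phase. Every other level is a single point on those same structures.

What is still open? How high is the barrier at the geometry's own level? What do the other levels give for the same saddle point? By how much does each one differ from the starting value?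

I need a convention before any energy: unless something else is named, an energy here is an electronic energy at B3LYP-D3(BJ)/def2-SVP in the gas phase, and a barrier is counted from the separated molecules.

I start at home. The computed climb is a 12.4 kcal/mol barrier in electronic energy above the separated molecules at B3LYP-D3(BJ)/def2-SVP in the gas phase.

Next I take the other levels by name, one after another. For the same step I get a 17.0 kcal/mol barrier in electronic energy above the separated molecules at M06-2X/6-311+G(d,p)//B3LYP-D3(BJ)/def2-SVP in the gas phase. Then comes a 13.7 kcal/mol barrier in electronic energy above the separated molecules at PBE0-D3(BJ)/def2-TZVP//B3LYP-D3(BJ)/def2-SVP in the gas phase. Then the third functional, with the basis set already used once, which yields a 19.0 kcal/mol barrier in electronic energy above the separated molecules at ωB97X-D/6-311+G(d,p)//B3LYP-D3(BJ)/def2-SVP in the gas phase.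

The reaction energies get their own look. At the geometry's own level the calculation finds a -46.7 kcal/mol reaction energy in electronic energy between the separate, relaxed molecules of the two sides at B3LYP-D3(BJ)/def2-SVP in the gas phase. The single points return a -47.2 kcal/mol reaction energy in electronic energy between the separate, relaxed molecules of the two sides at M06-2X/6-311+G(d,p)//B3LYP-D3(BJ)/def2-SVP in the gas phase. After that I have a -51.3 kcal/mol reaction energy in electronic energy between the separate, relaxed molecules of the two sides at PBE0-D3(BJ)/def2-TZVP//B3LYP-D3(BJ)/def2-SVP in the gas phase. The list closes with a -49.0 kcal/mol reaction energy in electronic energy between the separate, relaxed molecules of the two sides at ωB97X-D/6-311+G(d,p)//B3LYP-D3(BJ)/def2-SVP in the gas phase.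

Now the shifts in the barrier, same order of levels. Set against B3LYP-D3(BJ)/def2-SVP, M06-2X/6-311+G(d,p)//B3LYP-D3(BJ)/def2-SVP raises the barrier, counted from the separated molecules, by 4.6 kcal/mol, both in electronic energy in the gas phase. Set against B3LYP-D3(BJ)/def2-SVP, PBE0-D3(BJ)/def2-TZVP//B3LYP-D3(BJ)/def2-SVP raises the barrier, counted from the separated molecules, by 1.3 kcal/mol, both in electronic energy in the gas phase. Set against B3LYP-D3(BJ)/def2-SVP, ωB97X-D/6-311+G(d,p)//B3LYP-D3(BJ)/def2-SVP raises the barrier, counted from the separated molecules, by 6.6 kcal/mol, both in electronic energy in the gas phase.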